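How far along its path does the saddle point of this step lie, and where does that place the step among the others of its class? At the reactant end of the path, before any bond has started to change, the two molecules stand as drawn on the left of this scheme: `CC(C)(C)OC(=O)[CH:8]=[N+:4]=[N-:3].CS[CH:5]=[CH2:1]>>CS[C@H:5]1[C@@H:8](C(=O)OC(C)(C)C)[N:4]=[N:3][CH2:1]1`. As drawn, from left to right, this step is a 1,3-dipolar cycloaddition of a diazo compound to an alkene. The diazo compound is `CC(C)(C)OC(=O)[CH:8]=[N+:4]=[N-:3]`. Its three reacting atoms run C8, N4, N3: C8 is double-bonded to N4, N4 bears a formal positive charge, and the terminal N3, double-bonded to N4, bears a formal negative charge. Beside one hydrogen, C8 carries an ester group, attached through its carbonyl carbon, and the ester oxygen carries a tert-butyl group. The alkene is `[CH2:1]=[CH:5]SC`. Its two reacting atoms are C5 and C1, joined by a double bond. C1 is a methylene end with two hydrogens and no other group. C5 carries one hydrogen and a sulfur atom, and that sulfur carries a methyl group. The product is `CS[C@@H:5]1[CH2:1][N:3]=[N:4][C@@H:8]1C(=O)OC(C)(C)C`. C8-C5 forms between the diazo carbon and the sulfur-bearing alkene carbon, and N3-C1 forms between the terminal nitrogen and the methylene end. In the same step, C8-N4 drops to a single bond and C5-C1 drops to a single bond. No bond breaks. N4 and N3 stand joined by a double bond on both sides of the scheme, and their formal charges are gone in the product. At the saddle point the reacting atoms C8, N4, N3, C1 and C5 form a ring of five atoms. In the product these atoms are linked in the order C5, C8, N4, N3, C1 and back to C5. There C5 still carries its hydrogen and the sulfur with its methyl group, C8 still carries its hydrogen and the ester group, and C1 is a methylene group between C5 and N3. The ester group and the sulfur stand on neighbouring ring carbons, and C5 and C8 are both drawn as stereocentres. How far a bond has come means the share that it has made of its change in Wiberg bond order between the path's two ends; energies are electronic, at B3LYP-D3(BJ)/def2-SVP, in the gas phase, counted from the complex of the two partners. The barrier comes to 22.3 kcal/mol, the reaction energy to -19.1 kcal/mol. The saddle point has C8-C5 at 2.29 Å (bond order 0.35) and N3-C1 at 2.10 Å (bond order 0.41). The 657 steps of its class, computed alike, have a median of 34% for how far the two forming bonds have come at the saddle point, and eight of ten lie between 27% and 39%; here it is 38% on the mean: this step lies at the upper edge of that span, within a point of its end. These steps split at their median reaction energy, -23.3 kcal/mol: the more downhill half has its saddle points at a median of 32%, the other half at 37%: in this class the bonds have come less far at the saddle points of the more downhill steps; this step is of the less downhill half. Beside two other classes computed alike, from the most downhill on, each with its median reaction energy and the median of how far the bonds have come at its saddle points: a Curtius rearrangement, 165 steps: -47.7 kcal/mol, 35%; this step's class, 657 steps: -23.3 kcal/mol, 34%; an electrocyclic ring opening of a cyclobutenone to a vinylketene, 632 steps: -1.5 kcal/mol, 59%. In this step's class the bonds have come within 7 points of the class's median in eight of ten or more of the steps: so much to allow for on a next step of the class; less far the more downhill that next step is. On the same geometries the more reliable ωB97M-V/def2-TZVP gives this step a reaction energy of -26.4 kcal/mol. At ωB97M-V/def2-TZVP the median reaction energy for this step's class would be about -31 kcal/mol in place of -23.3 kcal/mol. At ωB97M-V/def2-TZVP the median reaction energy for the Curtius rearrangement would be about -56 kcal/mol in place of -47.7 kcal/mol.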